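Let us stand at the reactant end of the path, before any bond has started to change, and take the reaction as drawn: `CC[C:5]1=[CH:2][CH2:6][S:1](=O)(=O)[C@H:9]1c1ccccc1>>CC/[C:5]([CH:2]=[CH2:6])=[CH:9]\c1ccccc1.O=[S:1]=O`. The step drawn here, read from left to right, is a cheletropic loss of sulfur dioxide from a 3-sulfolene to a diene.

What do you have on the left? One molecule, `CC[C:5]1=[CH:2][CH2:6][S:1](=O)(=O)[C@H:9]1c1ccccc1`, with a five-membered ring of four carbons and one sulfur. Walk round that ring with the labels and you meet every atom that matters. S1 carries two oxygens, each drawn with a double bond, and it has two carbon neighbours, C6 and C9. C6 is a methylene carbon with two hydrogens, and its other neighbour is C2. C2 bears one hydrogen and is double-bonded to C5. C5 bears an ethyl group, and its remaining ring neighbour is C9. C9 bears one hydrogen and a phenyl group, and it is a stereocentre, drawn with a defined configuration.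

And on the right? Two molecules: the diene `CC/[C:5]([CH:2]=[CH2:6])=[CH:9]\c1ccccc1` and sulfur dioxide, `O=[S:1]=O`. S1 leaves with both of its oxygens, and the four carbons C6, C2, C5 and C9 stay behind as one open chain.

Which bonds have to change to get from the left side to the right? Two bonds break: C6-S1 and C9-S1. The drawing shows no new bond between atoms that were apart. The change in the carbon chain is a shift of double bonds. C6-C2 rises to a double bond. C5-C9 rises to a double bond. C2-C5 drops to a single bond.

Now look at what sits on those atoms, because the two carbons that part from sulfur are different as drawn. C6 bears two hydrogens and ends up as the bare methylene end of the diene. C9 bears the phenyl group, and in the diene that group stands directly on the far end of the chain. The ethyl group stays on C5, an inner carbon of the diene and the neighbour of C9, while C2, the other inner carbon, bears a hydrogen. So the sulfur is held by one unsubstituted carbon and by one carbon with an aryl group, next to a carbon with an alkyl group.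

How far a bond has come means the share that it has made of its change in Wiberg bond order between the path's two ends; energies are electronic, at B3LYP-D3(BJ)/def2-SVP, in the gas phase, counted from the minimum at the reactant end of the path. 17.3 kcal/mol up to the saddle point, -1.1 kcal/mol from end to end of the path. The saddle point in numbers: C6-S1 2.32 Å (bond order 0.34) and C9-S1 2.26 Å (bond order 0.35). On the mean the two breaking bonds have come 54% of their way at the saddle point; the 495 steps of its class computed alike show a median of 54%, eight of ten between 49% and 58%: this step lies inside that span. Of these steps the half with a reaction energy of +1.0 kcal/mol or under has its saddle points at a median of 54%, the other half at 55%: within a point of each other: in this class the two halves do not part; this step is of the half with the lower reaction energies. Taken class by class, 167 classes computed alike: the classes' saddle points lie at a median of 26% in the third with the most downhill median reaction energies (-107.9 kcal/mol to -35.0 kcal/mol), 39% in the middle third, 51% in the third at the uphill end (-7.8 kcal/mol to +38.4 kcal/mol); this step's class, at +1.0 kcal/mol, belongs to the last third; for related steps textbooks know this direction, the more downhill the earlier the saddle point, as the Hammond postulate. Eight of ten or more of the steps of this step's class keep within 5 points of its median; allow for as much on a next step of the class. On the same geometries the more reliable ωB97M-V/def2-TZVP gives this step a barrier of 30.6 kcal/mol and a reaction energy of +12.3 kcal/mol. In electronic energy the step is therefore uphill, not downhill. At ωB97M-V/def2-TZVP the median reaction energy for this step's class would be about +14 kcal/mol in place of +1.0 kcal/mol.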